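Student: Which bonds form when `[CH2-][N+]#CC1CC1` meets `COC(=O)C#N`, and where on the path does the transition state lie?

Tutor: Begin at the reactant end, with both molecules as they are drawn, and read the reaction from left to right: `C1CC1[C:4]#[N+:6][CH2-:2].COC(=O)[C:7]#[N:1]>>COC(=O)[C:7]1=[N:1][CH2:2][N:6]=[C:4]1C1CC1`. The step drawn here, read from left to right, is a 1,3-dipolar cycloaddition of a nitrile ylide to a cyano group. Take the left-hand molecule atom by atom. A cyclopropyl ring hangs on C4, C4 is joined by a triple bond to N6, and N6 carries the formal plus charge. N6 is also bonded to C2, a methylene end that carries the formal minus charge. Now the right-hand molecule. An ester group sits on C7, and C7 is joined by a triple bond to N1. Nothing in it bears a formal charge.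

Two bonds form in this step, C4-C7 and C2-N1. They tie the two ends of the left-hand molecule, C4 and C2, to the two atoms of the cyano group, C7 and N1. The drawn product `COC(=O)[C:7]1=[N:1][CH2:2][N:6]=[C:4]1C1CC1` holds a five-membered ring next to the cyclopropyl ring. Read around that ring, the atoms run C7, N1, C2, N6, C4 and back to C7. C7-N1 and C4-N6 are each drawn as a triple bond on the left and as a double bond on the right, and the ester group stays on C7.

Two conventions before we follow the path. Energies are given in electronic energy at B3LYP-D3(BJ)/def2-SVP in the gas phase and a barrier is counted from the complex of the two partners, unless something else is named. By bond order is meant the Wiberg bond order in the IAO basis.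

Now keep your eye on two pairs of atoms, C4 with C7 and C2 with N1. In the calculation, at 24% of the stretch of the path in which the bonds change, the electronic energy at B3LYP-D3(BJ)/def2-SVP in the gas phase is 5.3 kcal/mol above the complex of the two partners, with C4-C7 at 2.43 Å (bond order 0.13), C2-N1 at 2.62 Å (0.11).

Where does the transition state lie? The transition state is reached at 40% of the stretch of the path in which the bonds change. The calculation puts the climb at a barrier of 6.6 kcal/mol above the complex of the two partners, in electronic energy at B3LYP-D3(BJ)/def2-SVP in the gas phase. Beside it stands a barrier of 7.6 kcal/mol above the complex of the two partners, in electronic energy at ωB97M-V/def2-TZVP//B3LYP-D3(BJ)/def2-SVP in the gas phase.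

How far have the bond changes come at that point? Judged by how far the bond changes have come at the transition state, 22% on average (under 40% early, over 60% late), the transition state is early; the per cent of the stretch says where it lies on the way, which is another measure. The path runs in one stage.

Stay with C4-C7 and C2-N1 as the path goes on. Next on the path, at 49% of the stretch of the path in which the bonds change, the electronic energy at B3LYP-D3(BJ)/def2-SVP in the gas phase is 5.5 kcal/mol above the complex of the two partners, with C4-C7 at 2.12 Å (bond order 0.37), C2-N1 at 2.30 Å (0.32). The point at 49% of that stretch is not the path's end: its energy stands 63.9 kcal/mol above the minimum at the product end of the path. Computed over the step as drawn, the path has a reaction energy that comes to -58.4 kcal/mol between the minima at the two ends of the path, in electronic energy at B3LYP-D3(BJ)/def2-SVP in the gas phase.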